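To the forecaster, the reactant `NN(O)[CH:1]([C-:6]=[NH2+:8])[CH2:7]O` was a divalent carbon in disguise. It reasoned that C6, drawn with a negative charge next to a positively charged N8, would carry a lone pair and an empty orbital into which N8 feeds electrons. The step was then pictured by the forecaster as a shift of the hydroxymethyl carbon C7 from one carbon to its neighbour, with the product `NN(O)/[CH:1]=[C:6](\[NH2:8])[CH2:7]O` as the outcome.

The drawn structures fix the bookkeeping. C7 is bonded to C1 in the reactant and to C6 in the product. The bond C7-C1 breaks and the bond C7-C6 forms. C6-C1 rises to a double bond, and C6-N8 drops to a single bond. C1, C6 and C7 are the three atoms of the ring at the transition state. C1 also bears the nitrogen that carries an amino and a hydroxy group.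

On the barrier, the forecaster reasoned that donation from N8 would make the empty orbital at C6 a weaker taker of the migrating pair, which should raise the climb. It thought that C1 would become short of electrons as C7 leaves, and that the nitrogen on C1 should make up for this and bring the climb down again. The forecaster judged that a primary carbon would migrate less readily than a hydrogen. From the balance of these effects the forecaster arrived at its estimate of the barrier.

On the geometry, the forecaster pictured a bridged arrangement in which C7 would be partly bonded to both C1 and C6. It expected the conversion of a divalent carbon into an alkene to release a great deal of energy. The forecaster inferred that the transition state should therefore come before the midpoint of the path. The breaking bond was expected to be stretched only a little there, and the forming bond was expected to be still long.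

Now the calculation. At the start of the path it gives C7-C1 at 1.54 Å at the reactant end of the path. The saddle point shows lengths of 2.02 Å for C7-C6 and 2.10 Å for C7-C1 at the transition state, and at the far end the migrated carbon has settled, with C7-C6 at 1.51 Å at the product end of the path. How far each bond has changed needs a convention: charges are IAO charges and bond orders are Wiberg bond orders in the IAO basis, at B3LYP-D3(BJ)/def2-SVP. With it, the bridging carbon shows a bond order of 0.43 for C7-C6 at the transition state and a bond order of 0.37 for C7-C1. The backbone of the ring shows a bond order of 1.39 for C6-C1, and outside the ring there is a bond order of 1.22 for C6-N8. As a measure of progress, C7-C6 has covered 42% of the way to its product bond order, while C7-C1 has covered 62% of the way to its product bond order. On average the two forming and breaking bonds stand at 52% of their change in bond order. The carbon that receives the group carries -0.19 e on C6 at the reactant end of the path and -0.23 e on C6 at the transition state. As for the course of the path, the path runs in one stage.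

For the energies, barriers are counted from the minimum at the reactant end of the path; unless something else is named they are given in electronic energy, in the gas phase, at ωB97M-V/def2-TZVP//B3LYP-D3(BJ)/def2-SVP. The calculation gives a 38.0 kcal/mol barrier in electronic energy above the minimum at the reactant end of the path at ωB97M-V/def2-TZVP//B3LYP-D3(BJ)/def2-SVP in the gas phase. For the whole step it gives a reaction energy of -29.9 kcal/mol in electronic energy between the minima at the two ends of the path at ωB97M-V/def2-TZVP//B3LYP-D3(BJ)/def2-SVP in the gas phase.

The verdicts come item by item. On the height of the climb: the blind forecast of 28.0 kcal/mol for the barrier in electronic energy above the minimum at the reactant end of the path at ωB97M-V/def2-TZVP//B3LYP-D3(BJ)/def2-SVP in the gas phase came out 10.0 kcal/mol too low. On the forming bond: the blind forecast of 2.10 Å for C7-C6 at the transition state came out 0.08 Å too long, which counts as a hit. On the breaking bond: the forecast of 1.82 Å for C7-C1 came out 0.28 Å too short. On the place of the saddle point along the path: the blind forecast that the transition state would be early does not hold: this is a central transition state.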